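Start at the nitrogen of `C[N@+:5](Cc1ccccc1)([CH2:9][C:3]#[CH:1])[O-:8]`: N5 carries a formal plus charge and four groups, namely a methyl, a benzyl, the oxygen O8 with its formal minus charge, and a propargyl chain attached through C9. That chain is the methylene carbon C9 joined to C3, and C3 is triple-bonded to C1, the terminal alkyne carbon with its one hydrogen. The product drawn on the right is `C[N:5](Cc1ccccc1)[O:8][CH:1]=[C:3]=[CH2:9]`.

The step drawn here, read from left to right, is a [2,3] shift of propargylamine N-oxides to O-allenyl hydroxylamines.

One bond forms and one breaks. C1-O8 forms, joining the oxygen to the terminal alkyne carbon, and C9-N5 breaks, taking the methylene end of the chain off nitrogen. Within the chain, C3-C9 rises to a double bond, and C1-C3, drawn triple in the reactant, is drawn double in the product. C3 is now the middle carbon of an allene. C1 carries O8 and one hydrogen, and C9 is a terminal methylene with two hydrogens. N5 and O8 are drawn without formal charges in the product, and N5 has three bonds.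

The geometries are those optimised in the gas phase, and a solvent model enters by single-point energies on them; every barrier is taken from the reactant at its lowest located minimum; one level serves throughout, B3LYP-D3(BJ)/def2-SVP, and the energies are electronic. For this step a barrier of 19.8 kcal/mol in a conductor-like polarizable continuum model of acetonitrile stands beside one of 18.4 kcal/mol in the SMD (solvation model based on density) continuum model of acetonitrile; that makes a shift of -1.4 kcal/mol. With 36 steps of this class counted, a median shift of -1.1 kcal/mol is found, and a span of -1.7 kcal/mol to -0.8 kcal/mol for eight of ten; this step belongs to those counted and lies within that span. When a further step of the class is taken up, the class's rule gives that step's barrier in the SMD model of acetonitrile as the one in the conductor-like model of acetonitrile less 1.1 kcal/mol; the margin that goes with the estimate is 0.6 kcal/mol, the farthest that the span runs from its median; that margin is on the change of model alone; at 0.6 kcal/mol the margin is over half of the median's 1.1 kcal/mol: the rule says which way the barrier shifts rather than how far. Worked through for this step, 19.8 kcal/mol less 1.1 kcal/mol equals 18.7 kcal/mol; the barrier computed in the SMD model of acetonitrile is 18.4 kcal/mol; the two lie 0.3 kcal/mol apart, inside the margin; the barrier in the conductor-like model of acetonitrile, left as it is, lies 1.4 kcal/mol from the value computed in the SMD model of acetonitrile. On the same geometries the more reliable ωB97M-V/def2-TZVP puts this step's gas-phase barrier 8.8 kcal/mol higher than B3LYP-D3(BJ)/def2-SVP does.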